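We start at the reactant end of the path, where every bond is still as drawn, with two small molecules on the table. With the reacting atoms labelled, the change to read is `COC[N:3]=[N+:9]=[N-:2].FC(F)(F)[C:4]#[N:6]>>COC[n:3]1[n:9][n:2][n:6][c:4]1C(F)(F)F`. On the left, the azide chain runs N3, N9, N2. N3 carries the methoxymethyl group, N9 carries the formal plus charge and N2 the formal minus charge. The other molecule is a cyano group, C4 triple-bonded to N6, with a trifluoromethyl group on C4. As drawn, no bond joins the two molecules.

On the right stands a single molecule with a five-membered ring of four nitrogens and one carbon. Reading round it by the labels gives N3, N9, N2, N6, C4 and back to N3. The methoxymethyl group stays on N3 and the trifluoromethyl group stays on C4, so these two groups end up on neighbouring ring atoms. Two bonds form: N3-C4 and N2-N6. Both ends of the azide chain are used, and both ends of the cyano group. C4-N6, a triple bond on the left, is a ring bond on the right.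

The step drawn here, read from left to right, is a 1,3-dipolar cycloaddition of an organic azide to a cyano group.

That much comes from the drawing with a pencil. I now want three plain things from the calculation: where the top of the climb lies, how high it is, and whether it comes early or late. Two conventions apply to those numbers. Unless something else is named, barriers are counted from the complex of the two partners and given in electronic energy, in the gas phase, at B3LYP-D3(BJ)/def2-SVP. The charges are IAO charges and the bond orders are of Wiberg's kind, in the IAO basis.

Where does the transition state lie? The transition state comes at 43% of the stretch of the path in which the bonds change. The pairs to watch there are N3 with C4 and N2 with N6: at 43% of the stretch of the path in which the bonds change, the electronic energy at B3LYP-D3(BJ)/def2-SVP in the gas phase is 18.2 kcal/mol above the complex of the two partners, with N3-C4 at 1.88 Å (bond order 0.43), N2-N6 at 2.21 Å (0.30).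

How high is that barrier? The calculation gives a barrier that comes to 18.2 kcal/mol in electronic energy above the complex of the two partners at B3LYP-D3(BJ)/def2-SVP in the gas phase. Beside it stands a barrier that comes to 22.1 kcal/mol in electronic energy above the complex of the two partners at ωB97M-V/def2-TZVP//B3LYP-D3(BJ)/def2-SVP in the gas phase.

Is this transition state early or late? At the transition state the two forming bonds stand, on average, at 29% of their change in bond order; under 40% counts as early and over 60% as late, so it is early; the per cent of the stretch measures something else, the place on the way.

The path has a single stage.

Then the same pairs of atoms, N3 with C4 and N2 with N6, are the ones to read: at 97% of the stretch of the path in which the bonds change, the electronic energy at B3LYP-D3(BJ)/def2-SVP in the gas phase is 22.7 kcal/mol below the complex of the two partners, with N3-C4 at 1.39 Å (bond order 1.18), N2-N6 at 1.47 Å (1.16). From the point at 97% of that stretch the energy has 8.1 kcal/mol yet to fall to the minimum at the product end of the path. The step comes out with a reaction energy of -30.8 kcal/mol in electronic energy between the minima at the two ends of the path at B3LYP-D3(BJ)/def2-SVP in the gas phase.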